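Question: how does the ring `[H]/N=C1/COCO1` break up into `C=O` and `[H]/N=C/C=O`, where does the transition state lie on the path, and how high is the barrier?

Start with what the drawing shows, using the labelled form `[H]/N=[C:5]1\[O:4][CH2:8][O:6][CH2:3]1`. The reactant is a ring of five atoms. C5 carries the exocyclic imine nitrogen and is bonded inside the ring to O4 and to C3. C3 is a methylene carbon, one of whose hydrogens is H3, and its other ring neighbour is O6. The methylene carbon C8 sits between the two oxygens O4 and O6. In the products C8 and O4 leave as one small carbonyl compound, while C3, C5, O6 and the nitrogen stay in one chain.

The list of changes can be read from that. O6-C8 breaks and C5-O4 breaks, which opens the ring at two places. C3-H3 breaks and C5-H3 forms, which moves the hydrogen to the neighbouring carbon. C3-O6 rises to a double bond, and C8-O4 rises to a double bond. The reacting atoms make a ring of six atoms at the transition state.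

What would one expect from the structures alone? The forecaster reasoned that the carbon between the two oxygens is the weakest place of the ring, so that O6-C8 should give way before C5-O4. It reasoned that O4 could support the stretching of that bond with a lone pair, and that C5-O4 would lengthen decisively only once the new carbonyl group at C8 was largely in place. The hydrogen shift was expected to come with that second cleavage, which should give a profile in two stages over a single barrier. The forecaster judged that one bond would be much changed at the top and the others little, and from this it expected a central transition state. Breaking two carbon-oxygen single bonds while moving a hydrogen between two carbons, with no assistance, should in the forecaster's view be very costly.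

Now the path itself, for which two conventions are needed. On energies, barriers are counted from the minimum at the reactant end of the path; unless something else is named they are given in electronic energy, in the gas phase, at B3LYP-D3(BJ)/def2-SVP. On bonding, by bond order is meant the Wiberg bond order in the IAO basis, by charge the IAO charge.

The place to look on the way up is H3 between its two carbons, with the two ring bonds beside it: at 26% of the stretch of the path in which the bonds change the electronic energy at B3LYP-D3(BJ)/def2-SVP in the gas phase is 76.6 kcal/mol above the minimum at the reactant end of the path, with C5-H3 at 1.38 Å (bond order 0.37), C3-H3 at 1.53 Å (0.44), O6-C8 at 1.52 Å (0.82), C5-O4 at 1.57 Å (0.73). For the two bonds to hydrogen the calculation finds that along the path C3-H3 and C5-H3 change together. The two ring bonds can be set against the departing hydrogen: along the path C3-H3 changes before O6-C8, and along the path C5-O4 lags behind C3-H3. The forecast that the hydrogen shift would come with the cleavage of C5-O4 therefore does not hold. The top is located next: the transition state comes at 36% of the stretch of the path in which the bonds change. The blind forecast that the transition state would be central holds: judged by how far the bond changes have come, the transition state is central.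

Beyond the top, what remains to be followed is the separation of C8 and O4 from the rest of the molecule. Near the product end, at 97% of the stretch of the path in which the bonds change the electronic energy at B3LYP-D3(BJ)/def2-SVP in the gas phase is 44.0 kcal/mol above the minimum at the reactant end of the path, with C5-H3 at 1.11 Å (bond order 0.91), C3-H3 at 2.22 Å (0.00), O6-C8 at 2.10 Å (0.16), C5-O4 at 2.20 Å (0.09). As to the profile, the blind forecast that the path would run in two stages does not hold: the path runs in one stage. Regarding the two ring cleavages, the forecast that O6-C8 would change before C5-O4 along the path is one that the numbers lean against: they put C5-O4 ahead, though not by enough on every measure for a firm call.

Last comes the height. The path has a barrier in electronic energy above the minimum at the reactant end of the path at B3LYP-D3(BJ)/def2-SVP in the gas phase that comes to 82.3 kcal/mol. A single-point energy on the same geometries yields a barrier in electronic energy above the minimum at the reactant end of the path at ωB97M-V/def2-TZVP//B3LYP-D3(BJ)/def2-SVP in the gas phase that comes to 84.3 kcal/mol. The blind forecast of 60.0 kcal/mol for the barrier in electronic energy above the minimum at the reactant end of the path at B3LYP-D3(BJ)/def2-SVP in the gas phase lies 22.3 kcal/mol under the calculated value.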